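`N[C:7](=O)[CH:8](O)[C-:4]=[NH2+:5]`

Notes to self on a carbon shift. Bonds: C7-C4 forms and C7-C8 breaks. That is the whole drawn skeleton change, so the amide carbon C7 leaves C8 and lands on the neighbouring C4. The labelled reaction is `N[C:7](=O)[CH:8](O)[C-:4]=[NH2+:5]>>N[C:7](=O)/[C:4]([NH2:5])=[CH:8]\O`.

Reading the reactant `N[C:7](=O)[CH:8](O)[C-:4]=[NH2+:5]`: C8 carries the hydroxyl group, one hydrogen and the amide carbon C7. Next to it is C4, drawn with a negative formal charge and a double bond to N5, which is drawn with the positive charge. In the product `N[C:7](=O)/[C:4]([NH2:5])=[CH:8]\O` the formal charges are gone. C4-N5 drops to a single bond, and N5 is a plain amino group. C4-C8 rises to a double bond, with the hydroxyl group still on C8 and the amide now on C4.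

C7 is tied to both C8 and C4 while it migrates, and C4 and C8 stay bonded throughout, so at the saddle point the reacting atoms C7, C8 and C4 form a ring of three atoms.

The saddle point and the minima on both sides were optimised at B3LYP-D3(BJ)/def2-SVP. All other levels are single points on those structures. A convention for these notes: unless something else is named, an energy here is an electronic energy at B3LYP-D3(BJ)/def2-SVP in the gas phase, and a barrier is counted from the minimum at the reactant end of the path.

Questions to keep open. How high is the climb for this shift? How much does the number move when the level changes? Which way does each change of level push it?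

Shifts come ahead of absolute values, starting with the level closest in name to the geometry's own. Set against B3LYP-D3(BJ)/def2-SVP, B3LYP/def2-SVP//B3LYP-D3(BJ)/def2-SVP moves the barrier, counted from the minimum at the reactant end of the path, by 0.3 kcal/mol, which counts as about the same, both in electronic energy in the gas phase. Next, a change of level that also changes the basis set: set against B3LYP-D3(BJ)/def2-SVP, M06-2X/def2-TZVP//B3LYP-D3(BJ)/def2-SVP raises the barrier, counted from the minimum at the reactant end of the path, by 1.4 kcal/mol, both in electronic energy in the gas phase. The third one: set against B3LYP-D3(BJ)/def2-SVP, ωB97M-V/def2-TZVP//B3LYP-D3(BJ)/def2-SVP raises the barrier, counted from the minimum at the reactant end of the path, by 2.8 kcal/mol, both in electronic energy in the gas phase.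

Now the barriers themselves, same order of levels. The calculation gives a 22.7 kcal/mol barrier in electronic energy above the minimum at the reactant end of the path at B3LYP-D3(BJ)/def2-SVP in the gas phase. Next comes a 23.0 kcal/mol barrier in electronic energy above the minimum at the reactant end of the path at B3LYP/def2-SVP//B3LYP-D3(BJ)/def2-SVP in the gas phase. Then the calculation gives a 24.1 kcal/mol barrier in electronic energy above the minimum at the reactant end of the path at M06-2X/def2-TZVP//B3LYP-D3(BJ)/def2-SVP in the gas phase. The list of barriers closes with a 25.5 kcal/mol barrier in electronic energy above the minimum at the reactant end of the path at ωB97M-V/def2-TZVP//B3LYP-D3(BJ)/def2-SVP in the gas phase.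

Reaction energies, kept apart from the barriers, again in that order. The calculation gives a reaction energy of -49.7 kcal/mol in electronic energy between the minima at the two ends of the path at B3LYP-D3(BJ)/def2-SVP in the gas phase. Next comes a reaction energy of -49.4 kcal/mol in electronic energy between the minima at the two ends of the path at B3LYP/def2-SVP//B3LYP-D3(BJ)/def2-SVP in the gas phase. Then comes a reaction energy of -45.9 kcal/mol in electronic energy between the minima at the two ends of the path at M06-2X/def2-TZVP//B3LYP-D3(BJ)/def2-SVP in the gas phase. The calculation ends the series with a reaction energy of -44.3 kcal/mol in electronic energy between the minima at the two ends of the path at ωB97M-V/def2-TZVP//B3LYP-D3(BJ)/def2-SVP in the gas phase.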